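Which groups sit on or next to the reacting atoms in `[Cl:4][C:8][Cl:6].CC(C)(C(F)(F)F)[C:3]#[CH:5]>>CC(C)(C(F)(F)F)[C:3]1=[CH:5][C@@:8]1([Cl:4])[Cl:6]`? On the left, C8 is the carbon of the carbene `[Cl:4][C:8][Cl:6]`, and its two chlorine atoms, Cl4 and Cl6, are its only substituents. The alkyne `[CH:5]#[C:3]C(C)(C)C(F)(F)F` is terminal: C5 is its end carbon and carries one hydrogen, while C3 is its inner carbon. Next to C3 stands a quaternary carbon, and this carbon bears two methyl groups and a trifluoromethyl group. The fluorine atoms therefore stand on a carbon that is not bonded to C3 itself, with the quaternary carbon between the two.

What do the two partners make? The right side shows `CC(C)([C:3]1=[CH:5][C:8]1([Cl:4])[Cl:6])C(F)(F)F`, and every atom of both partners is still present in it. A three-membered ring of C3, C5 and C8 stands there, with C3 and C5 joined by a double bond. The step drawn here, read from left to right, is an addition of a singlet carbene to an alkyne (a cyclopropene forms).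

Which bonds are new? Two bonds form, C8-C5 and C8-C3, and both of them start from the one carbon C8. That carbon, bonded to two atoms on the left, is bonded to four on the right. No bond is drawn as breaking in this step.

What becomes of the link between the two alkyne carbons? C5-C3 is drawn triple in the alkyne and double in the ring. The two carbons stay bonded to each other, and each of them gains a bond to C8.

What happens to the chlorine atoms? Cl4-C8 and C8-Cl6 are drawn single on both sides of the arrow, and Cl4 and Cl6 both stay on C8. That ring carbon thus carries two chlorine atoms in the product, as the carbene did.

And what stands on the other two ring carbons? C5 keeps its hydrogen. C3 keeps the quaternary carbon with its two methyl groups and its trifluoromethyl group, and none of these groups takes part in the bond changes as drawn. The two ring carbons of the double bond therefore differ: one bears a hydrogen, the other the whole branched group.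

Energies are electronic, at B3LYP-D3(BJ)/def2-SVP in the gas phase, counted from the complex of the two partners; how far a bond has come means the share made of its change in Wiberg bond order between the path's two ends. 3.6 kcal/mol up to the saddle point, -68.9 kcal/mol from end to end of the path. The saddle point in numbers: C8-C5 2.60 Å (bond order 0.25) and C8-C3 2.18 Å (bond order 0.27). 24%: so far, on the mean, the two forming bonds have come at the saddle point; over 207 steps of the class, computed alike, the median is 27%, and the middle eight tenths run from 20% to 36%: this step lies inside that span. Cut in two at their median reaction energy, -55.8 kcal/mol, these steps part so: the more downhill half has its saddle points at a median of 25%, the other half at 32%: in this class the bonds have come less far at the saddle points of the more downhill steps; this step is of the more downhill half. Three classes, computed alike and ordered by their median reaction energies, each with that median and, behind it, the median of how far the bonds have come at its saddle points: this step's class, 207 steps: -55.8 kcal/mol, 27%; a rearrangement of an isocyanide to a nitrile, 195 steps: -19.3 kcal/mol, 61%; a selenoxide syn elimination, 78 steps: -6.5 kcal/mol, 46%. A next step of this step's class has 9 points to allow for around the class's median: eight of ten or more of its steps keep within that; less far the more downhill that next step is.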